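How high is the barrier for `C[B:5](C)[C@H:9]1[CH:6]=[CH:4][CH:1]=[C:8]1c1ccc(Br)cc1>>C[B:5](C)[C@@H:6]1[CH:9]=[C:8](c2ccc(Br)cc2)[CH:1]=[CH:4]1`, and what does its transition state look like?

Good question, and we can go a long way from the structures alone. The forecaster thought of the empty p orbital on the trivalent boron as soon as the structures came up. As drawn, from left to right, this step is a [1,5]-sigmatropic shift of a boryl group around a cyclopentadiene ring.

Let us read the drawing slowly. The reactant has a ring of five carbons, with the dimethylboryl group on C9 and the bromophenyl group on C8. C9 and C6 are direct neighbours in that ring. The product carries the boryl group on C6, with the bromophenyl group still on C8. The two methyl groups stay on the boron throughout. B5-C9 breaks and B5-C6 forms. C9-C8 and C4-C1 rise to double bonds, while C6-C4 and C1-C8 drop to single bonds.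

Now the forecaster's reasoning. The forecaster reasoned that the empty orbital could accept electron density from the double bond between C6 and C4. That contact should hold the boron bridged over the edge between C9 and C6 as the old bond lengthens and the new one shortens. The forecaster reasoned that a group keeping its hold on the ring through a vacant orbital should move easily. The forecaster judged that the aryl group would differ little in conjugation between the two sides. Two ends so alike should lie close in energy, so the forecaster concluded that the transition state would be nearly symmetric and central. The forecaster expected both contacts of the bridge to stretch beyond a normal single bond. It reasoned that the breaking bond would stay a little shorter than the forming one.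

Let us walk through what the calculation gives, beginning with the saddle point itself, which has a single imaginary frequency of 239i cm-1. B5-C9 makes up 58% of the stretching of the two forming and breaking bonds in the imaginary mode, and B5-C6 makes up 42% of the stretching of the two forming and breaking bonds in the imaginary mode.

Take the old bond: the optimised structures have a B5-C9 distance of 1.61 Å at the reactant end of the path, then a B5-C9 distance of 1.81 Å at the transition state. The forecast of 1.82 Å for B5-C9 came out 0.01 Å too long, which counts as a hit.

The new bond comes next, with a B5-C6 distance of 1.76 Å. The forecast of 1.90 Å for B5-C6 came out 0.14 Å too long, which counts as a hit. The path then ends with a B5-C6 distance of 1.62 Å at the product end of the path. B5-C9 at the transition state, 1.81 Å, is longer than B5-C6, 1.76 Å.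

To describe the electrons we need two terms: by bond order is meant the Wiberg bond order in the IAO basis, by charge the IAO charge, at B3LYP-D3(BJ)/def2-SVP. Boron starts as B5 with a charge of 0.34 e at the reactant end of the path and stands as B5 with a charge of 0.28 e at the transition state. Its old partner appears as C9 with a charge of -0.24 e at the reactant end of the path and C9 with a charge of -0.19 e at the transition state. Its new partner appears as C6 with a charge of -0.14 e at the reactant end of the path and C6 with a charge of -0.20 e at the transition state.

Around the boron, the calculation shows B5-C6 with a bond order of 0.57 and B5-C9 with a bond order of 0.50. The ring bonds show C9-C8 with a bond order of 1.27 and C4-C1 with a bond order of 1.50. Next to them stand C6-C4 with a bond order of 1.25 and C1-C8 with a bond order of 1.35. B5-C6 has made 61% of its change in bond order, and B5-C9 has made 52% of its change in bond order. The two forming and breaking bonds have made 57% of their change in bond order on average. The blind forecast that the transition state would be central holds: the transition state is central.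

That leaves the energy. Energies are given in electronic energy at ωB97M-V/def2-TZVP//B3LYP-D3(BJ)/def2-SVP in the gas phase, unless something else is named, and a barrier is counted from the minimum at the reactant end of the path. Between the two ends lies a reaction energy of 1.5 kcal/mol in electronic energy between the minima at the two ends of the path at ωB97M-V/def2-TZVP//B3LYP-D3(BJ)/def2-SVP in the gas phase. The climb itself comes out as a 3.8 kcal/mol barrier in electronic energy above the minimum at the reactant end of the path at ωB97M-V/def2-TZVP//B3LYP-D3(BJ)/def2-SVP in the gas phase. The blind forecast of 12.0 kcal/mol for the barrier in electronic energy above the minimum at the reactant end of the path at ωB97M-V/def2-TZVP//B3LYP-D3(BJ)/def2-SVP in the gas phase came out 8.2 kcal/mol too high.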